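Student: In `[H]/N=[C:6](\N)[CH2:9][N:2]=[C:3]=N>>[H]/N=[C:3]1\[N:2](/[C:6](N)=N/[H])[CH2:9]1`, which bonds have to be made and broken, and what can I say about the barrier of this step?

Tutor: C9-C3 and C6-N2 have to form, C9-C6 has to break, and N2-C3 drops to a single bond. In this step a carbon-carbon bond forms, a carbon-nitrogen bond forms, a carbon-carbon bond breaks and a carbon-nitrogen double bond becomes a single bond; the steps of its class, steps that start from one molecule, taken from a public data set and computed anew, all share this pattern of bonds between the same elements. Membership goes by the changing bonds and by which of them share an atom, not by what else the molecule bears; the largest member has 10 non-hydrogen atoms.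

Let us read the reactant along its chain. It is one open molecule with no ring, built from seven non-hydrogen atoms: three carbons and four nitrogens. At one end stands an amidine group, in which C6 bears an imino group and an amino group, and its third neighbour is the methylene carbon C9. C9 carries two hydrogens and has N2 as its other neighbour. N2 opens a carbodiimide unit: it is double-bonded to C3, which is double-bonded in turn to a terminal nitrogen with one hydrogen. N2 and C3 carry no hydrogen. At the saddle point C9, C3, N2 and C6 form a ring of four atoms. The product holds a new three-membered ring made of C3, N2 and C9. In it C3 bears an imino group outside the ring, and N2 bears the amidine group through C6.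

Counted from the minimum at the reactant end of the path: electronic energies, gas phase, geometries from B3LYP-D3(BJ)/def2-SVP throughout. At B3LYP-D3(BJ)/def2-SVP this step's barrier is 97.2 kcal/mol, at ωB97M-V/def2-TZVP 92.8 kcal/mol: a move by -4.4 kcal/mol. Its class, 101 steps computed alike, has a median of -0.3 kcal/mol for that change, with eight of ten from -3.8 kcal/mol to +4.2 kcal/mol: this step lies under the lower end of that span. In the median the class hardly moves, by -0.3 kcal/mol: what matters is the allowance; for a next step of this class computed alike, add the class's median to its barrier at B3LYP-D3(BJ)/def2-SVP and allow 4.5 kcal/mol either way for the barrier at ωB97M-V/def2-TZVP: of the steps counted, eight of ten or more bear that out. This step's own barriers, 97.2 kcal/mol at B3LYP-D3(BJ)/def2-SVP and 92.8 kcal/mol at ωB97M-V/def2-TZVP, differ by 4.4 kcal/mol; once the median is added the distance is 4.1 kcal/mol (the sum: 96.9 kcal/mol): within the allowance; the allowance is the greater distance from the median to an end of the span, so a step past the end nearer the median may still lie within it. This step belongs to the 101 steps counted.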